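Ring first, for my own later use: in `CS/[CH:7]=[CH:6]/[CH:1]=[CH2:3].c1coc(C[CH:5]=[O:8])c1>>CS[C@H:7]1[CH:6]=[CH:1][CH2:3][O:8][C@@H:5]1Cc1ccco1`, the bonds change in a ring of six reacting atoms at the saddle point, namely C7, C6, C1, C3, O8 and C5. The step drawn here, read from left to right, is a hetero-Diels-Alder reaction of a diene with a heterodienophile. The saddle point is exo.

Reading the structures: in `[CH2:3]=[CH:1]/[CH:6]=[CH:7]/SC`, C7 carries the methylthio group and C3 is the methylene end. In `[O:8]=[CH:5]Cc1ccco1`, C5 and O8 are the aldehyde carbon and its oxygen, and C5 also carries the methylene link to the furan ring. Two bonds form, C7-C5 and C3-O8. C5-O8 drops to a single bond. C7-C6 drops to a single bond. C1-C3 drops to a single bond. C6-C1 rises to a double bond.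

The saddle point and the minima on both sides were optimised at B3LYP-D3(BJ)/def2-SVP, and every other level here is a single point on those geometries. How high is the barrier at each level? What does each level give for the whole step? And how far does each barrier lie from the value at the level of the geometries?

Convention for these notes: energies are given in electronic energy at B3LYP-D3(BJ)/def2-SVP in the gas phase and a barrier is counted from the separated molecules, unless something else is named. Start with the level that found the structures, where the calculation finds an 18.9 kcal/mol barrier in electronic energy above the separated molecules at B3LYP-D3(BJ)/def2-SVP in the gas phase. Changing the basis set, on those same geometries, yields a 23.7 kcal/mol barrier in electronic energy above the separated molecules at B3LYP-D3(BJ)/def2-TZVP//B3LYP-D3(BJ)/def2-SVP in the gas phase. With the other hybrid name and the original basis set, the computed value is a 17.4 kcal/mol barrier in electronic energy above the separated molecules at PBE0-D3(BJ)/def2-SVP//B3LYP-D3(BJ)/def2-SVP in the gas phase. Its partner with the second basis set comes to a 21.1 kcal/mol barrier in electronic energy above the separated molecules at PBE0-D3(BJ)/def2-TZVP//B3LYP-D3(BJ)/def2-SVP in the gas phase. Last in the row stands a 27.3 kcal/mol barrier in electronic energy above the separated molecules at ωB97X-D/def2-TZVP//B3LYP-D3(BJ)/def2-SVP in the gas phase.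

Now the whole step, from the two reactants to `CS[C@H]1C=CCO[C@@H]1Cc1ccco1`. The level of the geometries has a reaction energy that comes to -26.7 kcal/mol in electronic energy between the separate, relaxed molecules of the two sides at B3LYP-D3(BJ)/def2-SVP in the gas phase. The next entry in the same order is a reaction energy that comes to -18.6 kcal/mol in electronic energy between the separate, relaxed molecules of the two sides at B3LYP-D3(BJ)/def2-TZVP//B3LYP-D3(BJ)/def2-SVP in the gas phase. Then the calculation arrives at a reaction energy that comes to -34.6 kcal/mol in electronic energy between the separate, relaxed molecules of the two sides at PBE0-D3(BJ)/def2-SVP//B3LYP-D3(BJ)/def2-SVP in the gas phase. After that comes a reaction energy that comes to -27.9 kcal/mol in electronic energy between the separate, relaxed molecules of the two sides at PBE0-D3(BJ)/def2-TZVP//B3LYP-D3(BJ)/def2-SVP in the gas phase. The row closes with a reaction energy that comes to -24.7 kcal/mol in electronic energy between the separate, relaxed molecules of the two sides at ωB97X-D/def2-TZVP//B3LYP-D3(BJ)/def2-SVP in the gas phase.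

Last, each barrier set against the value at the level of the geometries, keeping the same order of levels. For the first of the other levels, in electronic energy in the gas phase, the change from B3LYP-D3(BJ)/def2-SVP to B3LYP-D3(BJ)/def2-TZVP//B3LYP-D3(BJ)/def2-SVP raises the barrier, counted from the separated molecules, by 4.8 kcal/mol. Next in the row, in electronic energy in the gas phase, the change from B3LYP-D3(BJ)/def2-SVP to PBE0-D3(BJ)/def2-SVP//B3LYP-D3(BJ)/def2-SVP lowers the barrier, counted from the separated molecules, by 1.5 kcal/mol. Its partner comes after that: in electronic energy in the gas phase, the change from B3LYP-D3(BJ)/def2-SVP to PBE0-D3(BJ)/def2-TZVP//B3LYP-D3(BJ)/def2-SVP raises the barrier, counted from the separated molecules, by 2.2 kcal/mol. For the closing entry, in electronic energy in the gas phase, the change from B3LYP-D3(BJ)/def2-SVP to ωB97X-D/def2-TZVP//B3LYP-D3(BJ)/def2-SVP raises the barrier, counted from the separated molecules, by 8.4 kcal/mol.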